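`C/[C:9]([C:4](=[O:7])[NH2:2])=[CH:5]\N`

Four atoms make up the ring in which the bonds change at the saddle point: N2, C4, C9 and C5. In the reactant `C/[C:9]([C:4](=[O:7])[NH2:2])=[CH:5]\N` the amide nitrogen N2 is bonded to the carbonyl carbon C4. C4 is bonded to C9, and C9 is joined by a double bond to C5, which bears an amino group of its own.

What has to happen to reach `C[C:9](=[C:4]=[O:7])[CH:5](N)[NH2:2]`? N2 moves from one end of this chain of atoms to the other. The C5-N2 bond forms and the N2-C4 bond breaks. C5-C9 drops to a single bond, and C9-C4 rises to a double bond. In the product C4 holds double bonds to both C9 and O7, and C5 carries two amino groups.

At which level were the structures found? The saddle point and the minima on both sides of it were optimised at B3LYP-D3(BJ)/def2-SVP in the gas phase. The two other levels are single points on those same structures.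

How is the energy counted? Throughout, energies are given in electronic energy at B3LYP-D3(BJ)/def2-SVP in the gas phase, unless something else is named, and a barrier is counted from the minimum at the reactant end of the path.

How much does the barrier move when the level changes, and in which direction? Take the levels one after another. For this saddle point, going from B3LYP-D3(BJ)/def2-SVP to M06-2X/def2-TZVP//B3LYP-D3(BJ)/def2-SVP, in electronic energy in the gas phase, raises the barrier, counted from the minimum at the reactant end of the path, by 2.4 kcal/mol.

What does the third level do? Here, going from B3LYP-D3(BJ)/def2-SVP to ωB97M-V/def2-TZVP//B3LYP-D3(BJ)/def2-SVP, in electronic energy in the gas phase, moves the barrier, counted from the minimum at the reactant end of the path, by 0.9 kcal/mol, which counts as about the same.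

How high is the climb from the amide to the four-membered ring of reacting atoms at each of the three levels? In the same order, keeping the structures of the saddle point and of the minima on both sides as B3LYP-D3(BJ)/def2-SVP gave them, the barrier in electronic energy above the minimum at the reactant end of the path in the gas phase is 48.1 kcal/mol at B3LYP-D3(BJ)/def2-SVP, 50.5 kcal/mol at M06-2X/def2-TZVP and 49.0 kcal/mol at ωB97M-V/def2-TZVP.

Where does the product end of the path lie? The optimisation level yields a reaction energy in electronic energy between the minima at the two ends of the path at B3LYP-D3(BJ)/def2-SVP in the gas phase that comes to 30.8 kcal/mol. The second level in the series has a reaction energy in electronic energy between the minima at the two ends of the path at M06-2X/def2-TZVP//B3LYP-D3(BJ)/def2-SVP in the gas phase that comes to 28.2 kcal/mol. The third level comes with a reaction energy in electronic energy between the minima at the two ends of the path at ωB97M-V/def2-TZVP//B3LYP-D3(BJ)/def2-SVP in the gas phase that comes to 27.8 kcal/mol.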